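Next to the reacting atoms the drawing shows a methoxymethyl group on one side and a methylthio group on the other: `COC[CH2:5][CH2:1][O:7][C:2](SC)=[S:9]>>COC[CH:5]=[CH2:1].CS[C:2](=[O:7])[SH:9]`.

As drawn, from left to right, this step is a Chugaev elimination.

What is the reactant? It is an open chain in which a methoxy group is bonded to a run of three methylene carbons. C1 is the methylene carbon that bears O7. C5 is its neighbour, bonded to C1 and to the carbon of the methoxymethyl group, and H5 is one of the two hydrogens on C5. O7 joins C1 to C2, the thiocarbonyl carbon. C2 bears three groups: O7, S9 as the doubly bound sulfur, and the methylthio group.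

Which atoms take part? H5, C5, C1, O7, C2 and S9 are the reacting atoms, and at the saddle point they form a ring of six atoms. The methoxymethyl group on C5 and the methylthio group on C2 stand outside that ring.

Which bonds are made and broken? H5 passes from C5 to S9: H5-C5 breaks and H5-S9 forms. C1-O7 breaks as well, and this parts the chain into two molecules.

What is new in the products? The molecule `[CH2:1]=[CH:5]COC` carries a terminal alkene: C5-C1 rises to a double bond, and C5 still bears the methoxymethyl group. In `CS[C:2](=[O:7])[SH:9]`, O7-C2 rises to a double bond and C2 is now a carbonyl carbon, while C2-S9 drops to a single bond and S9 bears the former H5 as a thiol.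

Barriers from the reactant at its lowest located minimum, in electronic energy, in the gas phase, on geometries optimised at B3LYP-D3(BJ)/def2-SVP. 41.4 kcal/mol at B3LYP-D3(BJ)/def2-SVP, 47.3 kcal/mol at ωB97M-V/def2-TZVP: this step's barrier moves by +5.9 kcal/mol between the two. Among the 73 steps of its class computed alike the median move is +6.2 kcal/mol; between +5.4 kcal/mol and +7.7 kcal/mol lie eight of ten: this step lies inside that span. The barrier at B3LYP-D3(BJ)/def2-SVP with the class's median added came within 1.5 kcal/mol of the barrier at ωB97M-V/def2-TZVP in eight of ten or more of these steps: allow for as much on a next step of the class. For this step too the sum came within the allowance: 47.6 kcal/mol, 0.3 kcal/mol from its barrier at ωB97M-V/def2-TZVP; taken as it is, the barrier at B3LYP-D3(BJ)/def2-SVP misses that at ωB97M-V/def2-TZVP by 5.9 kcal/mol; this step is one of the 73 steps counted.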